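`CC[N:7]=[C:8]=[N:4]CC.C[C:5](=[O:10])[OH:9]`

Reacting atoms first, as drawn: an ethyl group sits on each nitrogen of the carbodiimide, N7 and N4, and a methyl group sits on the acid's carbonyl carbon C5. The whole step: `CC[N:7]=[C:8]=[N:4]CC.C[C:5](=[O:10])[OH:9]>>CC[NH:7]/[C:8](=[N:4]/CC)[O:10][C:5](C)=[O:9]`. The step drawn here, read from left to right, is an addition of a carboxylic acid to a carbodiimide over a ring of six, giving the O-acylisourea.

Left side, two separate molecules. `CC[N:7]=[C:8]=[N:4]CC` is the diethyl carbodiimide, and C8 is its central carbon. `C[C:5](=[O:10])[OH:9]` is acetic acid: O10 is its carbonyl oxygen, O9 its hydroxyl oxygen, and H9 the hydrogen on O9. Right side, one molecule: `CC/[N:4]=[C:8](/[NH:7]CC)[O:10][C:5](C)=[O:9]`. Note to self, keep the two acid oxygens straight, since the labels are what make this step readable. Two bonds are new on the product side. C8-O10 forms, and the oxygen that takes up the bond to the carbodiimide carbon is the acid's carbonyl oxygen, O10, and O9 stays off C8. N7-H9 forms, which puts the acid's hydrogen on one nitrogen, next to that nitrogen's ethyl group. One bond is gone: O9-H9 breaks. At C5, the drawn orders trade places. C5-O9 rises to a double bond, leaving O9 as the carbonyl oxygen of the acetyl group. O10-C5 drops to a single bond, and O10 is now the bridging oxygen between C8 and C5. N7-C8 drops to a single bond as well.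

In this class two molecules become one; a single level serves throughout, B3LYP-D3(BJ)/def2-SVP in the gas phase, for geometries and harmonic frequencies too; for both reaction energies the reactant side's energy is taken off the product side's: a difference between the separate, relaxed molecules of the two sides; free energies are for ideal gases at 298.15 K, each species at 1 atm. This step's reaction energy is -21.1 kcal/mol in electronic energy and -5.1 kcal/mol in free energy: a correction of +16.0 kcal/mol. By itself the entropy term is +13.9 kcal/mol: of two molecules' translation and rotation only one molecule's is left in the product; the rest of the correction, +2.1 kcal/mol, is zero-point energy and thermal enthalpy. Leaving the class aside and counting all 22,021 computed steps in which two molecules become one, none larger than 28 non-hydrogen atoms, the middle one of the corrections is +18.1 kcal/mol; four in five stay between +16.1 kcal/mol and +19.7 kcal/mol; so a step of no known class is estimated by its electronic reaction energy plus 18.1 kcal/mol, with 2.0 kcal/mol as the margin. The margin is too narrow for some kinds of joining, though, whose correction is only about 15 kcal/mol. Among 49 counted steps of this class the median correction is +15.1 kcal/mol; +14.5 kcal/mol to +16.5 kcal/mol holds four in five; the step told here stands inside that range. With the class known, add 15.1 kcal/mol to a further step's electronic reaction energy to get the one in free energy, with a margin of 1.4 kcal/mol (how far that range reaches from its median); the margins told here describe the correction's spread, not the reaction energy's accuracy. The coarser rule, worked on this step, gives -3.0 kcal/mol where the calculation has -5.1 kcal/mol: 2.1 kcal/mol apart, outside the coarser rule's margin of 2.0 kcal/mol. With the class known, -21.1 kcal/mol plus 15.1 kcal/mol comes to -6.0 kcal/mol, which leaves 0.9 kcal/mol to the computed -5.1 kcal/mol, inside the class's margin of 1.4 kcal/mol; the nearer estimate is the class's.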